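The forecaster could see the drawn structures, the bonds that change, the level and the medium, but it could see no energy, no length and no orbital. The reaction as drawn runs `CC(=O)[c:4]1[n:7][n:8][cH:9][n:11][n:3]1.[CH:1]#[CH:6]>>CC(=O)[C@:4]12[N:7]=[N:8][C@H:9]([N:11]=[N:3]1)[CH:6]=[CH:1]2`. The step drawn here, read from left to right, is a Diels-Alder reaction of an azine with an alkyne. Partner A is `CC(=O)[c:4]1[n:7][n:8][cH:9][n:11][n:3]1`, which bears N3, C4, N7, N8, C9 and N11, and partner B is `[CH:1]#[CH:6]`, which bears C1 and C6.

Start with the drawing. Partner A is a six-membered ring with four nitrogens and two carbons. C4 carries the acetyl group and C9 carries a hydrogen. Two nitrogens lie between these carbons on each way round the ring: N7 and N8 on one side, N3 and N11 on the other. Partner B is a plain two-carbon triple bond, with a hydrogen on each end. Two bonds form, C4-C1 and C9-C6, and these tie the two molecules into a bicycle. In the product, C4 and C9 are the bridgeheads. Three bridges join them: N7=N8, N3=N11 and C1=C6. The triple bond of partner B is drawn as a double bond there, and each ring pair of nitrogens is drawn as a double bond as well.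

From this drawing the forecaster reasoned toward a barrier. It reasoned that a ring with so many nitrogens would be short of electrons and would accept them from partner B. It expected the acetyl group on C4 to pull still more density from the ring and to make the barrier lower than for the bare ring. It judged that partner B would be a rather poor donor. It expected a triple bond to be a somewhat worse partner than a double bond. The forecaster concluded that a figure for the barrier should come from balancing these points.

The forecaster expected the two new bonds to differ. It reasoned that the acetyl group would hinder approach at C4 and would draw the accepting orbital toward the carbonyl. It expected a larger orbital coefficient at the unsubstituted C9. It expected C9-C6 to be the shorter bond and C4-C1 the longer one.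

The forecaster expected both distances to stay long compared with a finished single bond. It expected the ring to be only mildly bent at that stage. It expected a strongly exothermic step because two new bonds form. The forecaster concluded that the transition state should lie early on the path.

Now to the climb. The level is ωB97M-V/def2-TZVP//B3LYP-D3(BJ)/def2-SVP in the gas phase, the energies are given in electronic energy and a barrier is counted from the separated molecules, unless something else is named. One figure for the step is a 10.4 kcal/mol barrier at B3LYP-D3(BJ)/def2-SVP in the gas phase, in electronic energy, above the separated molecules. The other figure is a 14.6 kcal/mol barrier at ωB97M-V/def2-TZVP//B3LYP-D3(BJ)/def2-SVP in the gas phase, in electronic energy, above the separated molecules. The blind forecast of 19.0 kcal/mol for the barrier in electronic energy above the separated molecules at ωB97M-V/def2-TZVP//B3LYP-D3(BJ)/def2-SVP in the gas phase proved 4.4 kcal/mol too high. For the step as a whole, the calculation has a reaction energy of -44.7 kcal/mol at ωB97M-V/def2-TZVP//B3LYP-D3(BJ)/def2-SVP in the gas phase, in electronic energy, between the separate, relaxed molecules of the two sides.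

The frontier orbitals come next. The calculation places the HOMO of partner A at -6.9 eV at B3LYP-D3(BJ)/def2-SVP and the LUMO of partner A at -3.4 eV at B3LYP-D3(BJ)/def2-SVP. For the other molecule it places the HOMO of partner B at -8.0 eV at B3LYP-D3(BJ)/def2-SVP and the LUMO of partner B at 1.0 eV at B3LYP-D3(BJ)/def2-SVP. The gap from the HOMO of partner A to the LUMO of partner B at B3LYP-D3(BJ)/def2-SVP, 7.9 eV, is larger than the gap from the HOMO of partner B to the LUMO of partner A at B3LYP-D3(BJ)/def2-SVP, 4.5 eV.

Bending the two molecules into their shapes at the saddle point has a price: the electronic distortion energy of partner A at B3LYP-D3(BJ)/def2-SVP in the gas phase, 22.3 kcal/mol, is larger than that of partner B, 6.5 kcal/mol. Against that price stands an electronic interaction energy of -18.5 kcal/mol between the two distorted partners at the transition state at B3LYP-D3(BJ)/def2-SVP in the gas phase.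

Now the new bonds themselves. The optimised structure has C4-C1 measuring 2.17 Å at the transition state. The forecast of 2.26 Å for C4-C1 proved 0.09 Å too long, which counts as a hit. The same saddle point shows C9-C6 measuring 2.20 Å. The forecast of 2.15 Å for C9-C6 proved 0.05 Å too short, which counts as a hit. The finished bicycle has C4-C1 measuring 1.48 Å at the product end of the path and C9-C6 measuring 1.49 Å.

How far have the bonds come at the saddle point? The bond orders are of Wiberg's kind, in the IAO basis and the charges are IAO charges, at B3LYP-D3(BJ)/def2-SVP. For the new bonds, the bond order of C4-C1 at the transition state, 0.31, and that of C9-C6, 0.31, are about the same. The ring bonds at C4 show a bond order of 1.25 for C4-N3 at the transition state and a bond order of 1.25 for C4-N7. Those at C9 show a bond order of 1.27 for N11-C9 and a bond order of 1.27 for N8-C9. The bonds between the nitrogens carry a bond order of 1.58 for N3-N11 and a bond order of 1.58 for N7-N8. The triple bond of partner B carries a bond order of 2.57 for C1-C6. Along the path the bonds change in one stage, and along the path C9-C6 and C4-C1 change together. C4-C1 and C9-C6 are about equally far along at the transition state, with a synchronicity of 1.00 at the transition state. The two forming bonds have made 29% of their change in bond order on average at the transition state. The blind forecast that the transition state would be early holds: this is an early transition state.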